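Which groups sit on or next to the reacting atoms of `C[CH:7]=[CH2:3].N[CH2:9][CH2:4]O>>C[CH2:7][CH3:3].N/[CH:9]=[CH:4]/O`? Propene has its double bond between C7, which carries the methyl group, and C3, its methylene end. Ethanolamine has a single bond between C9, which carries the amino group and H9, and C4, which carries the hydroxyl group and H4.

Which bonds have to change? Two carbon-hydrogen bonds form, two carbon-hydrogen bonds break, a carbon-carbon single bond becomes a double bond and a carbon-carbon double bond becomes a single bond: this step and the other members of its class, steps that start from two molecules, taken from a public data set and computed anew, share this pattern of bonds. Membership goes by the changing bonds and by which of them share an atom, not by what else the molecules bear; the largest member has 10 non-hydrogen atoms.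

Where do the two hydrogens end up? Both H9 and H4 pass from ethanolamine to propene in the same step. H9-C9 breaks and C7-H9 forms, with H9 going to the carbon that carries the methyl group. H4-C4 breaks and C3-H4 forms, with H4 going to the methylene end.

What becomes of the two carbon-carbon bonds? C7-C3 drops to a single bond, and the first molecule is now propane. C4-C9 rises to a double bond, which carries the amino group on C9 and the hydroxyl group on C4, drawn trans.

What shape do the reacting atoms take between these structures? At the saddle point they form a ring of six atoms.

B3LYP-D3(BJ)/def2-SVP, gas phase, for energies, geometries and harmonic frequencies alike; in this class two molecules meet at the saddle point, and both barriers count from the separated molecules. No vibration is ever at rest; what all of them keep at absolute zero is the zero-point energy, and its change enters the barrier. -4.0 kcal/mol: that is the correction of this step, whose barrier is 45.3 kcal/mol in electronic energy and 41.3 kcal/mol with zero-point energy. 74 of this class's steps give a median correction of -3.3 kcal/mol; their middle four fifths span -4.0 kcal/mol to -2.7 kcal/mol; the step told here lies at the lower end of that range. A margin of 0.7 kcal/mol around the electronic barrier less 3.3 kcal/mol took in at least four in five of these steps: keep it for a further step. Here: 42.0 kcal/mol with the median correction, 41.3 kcal/mol by the calculation: 0.7 kcal/mol apart, inside the margin. B3LYP-D3(BJ)/def2-SVP puts this step's electronic barrier too low: on the same geometries ωB97M-V/def2-TZVP gives 55.1 kcal/mol.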